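At the reactant end of the path stand two molecules. One is `Cl[C:8]#[N+:6][N-:3]c1ccccc1`, the other `N#Cc1cccc([C:9]#[CH:7])c1`, and the product as drawn is `N#Cc1cccc(-[c:9]2[c:8](Cl)[n:6][n:3](-c3ccccc3)[cH:7]2)c1`. The step drawn here, read from left to right, is a 1,3-dipolar cycloaddition of a nitrile imine to an alkyne.

The nitrile imine holds a chain of three atoms: C8, N6 and N3. C8 carries the chlorine and is drawn with a triple bond to N6. N6 bears a formal positive charge, and N3 bears a formal negative charge and the phenyl ring. The alkyne has a terminal triple bond, C9-C7: C7 carries the hydrogen, and C9 carries a benzene ring with a cyano group in the meta position.

Two bonds must form, C8-C9 and N3-C7. C8 and N3 are the two ends of the chain, and each receives one new bond. N6 stands between them and receives none. C9 and C7 also receive one new bond each, so a ring of five atoms closes: C8, N6, N3, C7 and C9. In the drawn product this ring holds two adjacent nitrogens. N3 keeps the phenyl ring, C8 keeps the chlorine, C9 keeps the cyano-substituted benzene ring and C7 keeps its hydrogen. The triple bonds C8-N6 and C9-C7 of the drawing appear in the product as ring bonds.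

From here on, barriers are counted from the complex of the two partners; unless something else is named they are given in electronic energy, in the gas phase, at B3LYP-D3(BJ)/def2-SVP. Also, by bond order is meant the Wiberg bond order in the IAO basis, by charge the IAO charge.

Where does the transition state lie? The transition state lies at 22% of the stretch of the path in which the bonds change. The atoms to look at there are C8 and C9, then N3 and C7. 22% into the stretch of the path in which the bonds change, the electronic energy at B3LYP-D3(BJ)/def2-SVP in the gas phase stands at 9.1 kcal/mol above the complex of the two partners; C8-C9 is 2.38 Å long (bond order 0.18), N3-C7 is 2.42 Å long (0.18).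

How high is the barrier? The calculation gives a barrier in electronic energy above the complex of the two partners at B3LYP-D3(BJ)/def2-SVP in the gas phase that comes to 9.1 kcal/mol. Beside it stands a barrier in electronic energy above the complex of the two partners at ωB97M-V/def2-TZVP//B3LYP-D3(BJ)/def2-SVP in the gas phase that comes to 10.9 kcal/mol.

How far have the bond changes come at the transition state? Judged by how far the bond changes have come at the transition state, 14% on average (under 40% early, over 60% late), the transition state is early; the per cent of the stretch says where it lies on the way, which is another measure. Along the path the bonds change in one stage.

Then the same four atoms, C8, C9, N3 and C7, come up again. 74% into the stretch of the path in which the bonds change, the electronic energy at B3LYP-D3(BJ)/def2-SVP in the gas phase stands at 38.0 kcal/mol below the complex of the two partners; C8-C9 is 1.66 Å long (bond order 0.96), N3-C7 is 1.82 Å long (0.86). The point at 74% of that stretch is not the path's end: its energy stands 67.3 kcal/mol above the minimum at the product end of the path. The step as drawn has a reaction energy of -105.3 kcal/mol in electronic energy between the minima at the two ends of the path at B3LYP-D3(BJ)/def2-SVP in the gas phase.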